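What does the ketene `O=C=CC(=O)c1ccccc1` do with cyclobutanone `O=C1CCC1`, and how high is the barrier of that step?

In `c1ccc([C:2]([CH:8]=[C:6]=[O:10])=[O:5])cc1` the phenyl ring sits on the carbonyl carbon C2, whose oxygen is O5. C2 is joined to C8, a carbon with one hydrogen, and C8 is doubly bonded to the ketene carbon C6, which carries O10 through a second double bond. The atoms O5, C2, C8 and C6 thus form a chain of four, with an oxygen at one end and the ketene carbon at the other. In `C1C[C:3](=[O:9])C1` the carbonyl carbon C3 stands in a four-membered ring of carbons, with a methylene group on either side, and O9 is its oxygen. The chain has two ends and this carbonyl group has two atoms, so joining end to atom closes a ring of six.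

The product `c1ccc([C:2]2=[CH:8][C:6](=[O:10])[O:9][C:3]3(CCC3)[O:5]2)cc1` shows which end goes to which atom: O5 is bonded to C3, and O9 to C6. O5-C3 forms and C6-O9 forms, and these are the two new bonds of the step. C3 now bears two oxygens and stays in the four-membered ring, so it is the atom shared by both rings. C6 keeps O10 as its carbonyl oxygen and now bears O9 as well. Around the new ring, C2-C8 rises to a double bond, and O5-C2, C8-C6 and C3-O9 each drop to a single bond. C2 still bears the phenyl ring, and C8 keeps its hydrogen. The phenyl ring and the two methylene groups beside C3 carry no label. No bond breaks outright, and the product holds every atom of both reactants.

How high is the barrier to this ring closure?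

Energies are electronic, at B3LYP-D3(BJ)/def2-SVP; the barrier is counted from the complex of the two partners; each number in a solvent rests on single points at the gas-phase geometries and is set against the gas phase; 0.5 kcal/mol or less counts as about the same.

The calculation finds a barrier of 6.5 kcal/mol in the gas phase for joining O5 to C3 and C6 to O9.

For acetonitrile, the conductor-like model raises the barrier by 1.1 kcal/mol; SMD raises it by 0.5 kcal/mol: the second counts as about the same as in the gas phase.

For toluene, the conductor-like model raises the barrier by 0.6 kcal/mol; SMD raises it by 0.1 kcal/mol: the second counts as about the same as in the gas phase.

Acetonitrile and toluene leave the barrier about where the other does, 0.5 kcal/mol apart, both in the conductor-like model.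

The charges are IAO charges.

The labelled atoms are the carbonyl carbon C2 with its oxygen O5, the carbon C8, the ketene carbon C6 with O10, and the cyclobutanone carbonyl carbon C3 with O9; at them O5-C3 and C6-O9 form, C2-C8 rises to a double bond, and O5-C2, C8-C6 and C3-O9 drop to single bonds.

At the transition state the labelled atoms bear about as much charge, signs aside, as at the reactant end of the path.

Of every 100 steps computed alike whose labelled atoms bear about as much charge, signs aside, at the transition state, acetonitrile in the conductor-like model lowers the barrier in 46, leaves it about the same in 36 and raises it in 18: this step is one of the 18 with the higher barrier; in SMD acetonitrile leaves this step's barrier about the same.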